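`C[Si](C)(C)[C@H:6]1[CH:8]=[CH:3][O:5]1>>C[Si](C)(C)/[CH:6]=[CH:8]/[CH:3]=[O:5]`

`Brc1ccc([C@@H:6]2[CH:8]=[CH:3][O:5]2)cc1>>Brc1ccc(/[CH:6]=[CH:8]/[CH:3]=[O:5])cc1`

The pair shown is made of two reactions of a single class: from left to right as drawn, a four-electron ring opening of a 2H-oxete each time.

In the trimethylsilyl member and the 4-bromophenyl member alike, the left-hand side is a four-membered ring of one oxygen and three carbons. Within that ring, O5 is joined to C3 and to C6, C3 and C8 share a double bond, and C6 is the saturated ring carbon, bonded to C8, to one hydrogen and to the group that differs. The right-hand side of each reaction is an open chain with an aldehyde at one end: O5 is the carbonyl oxygen on C3, and C6 is the alkene carbon at the other end. The O5-C6 bond is gone on the right-hand side, and the ring with it. O5-C3 rises to a double bond, C8-C6 rises to a double bond, and C3-C8 drops to a single bond.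

The one group that is changed stands on C6, an atom whose bonds change, on both sides of each reaction. In the trimethylsilyl member, C6 carries the silicon atom of that group; in the 4-bromophenyl member, it carries a carbon of the phenyl ring. The bromine stands at the para position of that ring, further off.

The level B3LYP-D3(BJ)/def2-SVP and the gas phase are common to the four reaction energies; for both members the reaction energy is taken between the reactant and the product, each at its lowest located minimum, right-hand side less left-hand side; a difference of 1.0 kcal/mol or less is too close to call; above that, the lower reaction energy is the more negative or less positive one; the four numbers rest on the structures optimised at B3LYP-D3(BJ)/def2-SVP, on which the harmonic frequencies are computed at the same level; free energy is meant at 298.15 K, with each molecule as an ideal gas at 1 atm.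

The trimethylsilyl member has a reaction energy of -30.5 kcal/mol in electronic energy, the 4-bromophenyl member one of -34.0 kcal/mol, so that the 4-bromophenyl member lies 3.5 kcal/mol lower.

Taken in free energy, the reaction energy is -31.7 kcal/mol in the trimethylsilyl member's case and -34.4 kcal/mol in the 4-bromophenyl member's; the two differ by 2.7 kcal/mol, with the 4-bromophenyl member the lower.

The 4-bromophenyl member's reaction energy less the trimethylsilyl member's equals the energy of an exchange on paper, in which the 4-bromophenyl member's reaction runs forwards and the trimethylsilyl member's backwards.

On going from electronic energy to free energy the reaction energy of the trimethylsilyl member shifts by -1.2 kcal/mol, the one of the 4-bromophenyl member by -0.4 kcal/mol: the difference goes from -3.5 kcal/mol to -2.7 kcal/mol, a change of 0.8 kcal/mol.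

Within the class (368 counted pairs from 264 reactions), the median shift of a reaction energy is 1.4 kcal/mol in size, the median change of a difference 0.4 kcal/mol; eight in ten differences change by 0.7 kcal/mol or less; a lower member is named in electronic energy in 303 pairs; in free energy that member stays lower in 290, gives way in none, and the call is too close in 13; this pair is part of that count.

If the pair is a new one of this class, take the difference in free energy to be its value in electronic energy: within 0.7 kcal/mol of that value eight times out of ten; the lower member stays the lower in 290 of 303 pairs that can be ranked; the 0.4 kcal/mol of a difference compares with 1.4 kcal/mol for a reaction energy on its own: at least double; the accuracy of the harmonic treatment is not what these counts test.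

The rule, applied to this pair, misses by 0.8 kcal/mol, outside the 0.7 kcal/mol allowed; in electronic energy as in free energy, the lower reaction energy belongs to the 4-bromophenyl member.

How often such an estimate holds was counted on some computed cases of the class; for further cases it may hold less often.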